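Bonds to make and break in `C[C:4](=[O:7])[N-:5][N+:8]#[C:2]c1ccccn1>>C[c:4]1[o:7][c:2](-c2ccccn2)[n:8][n:5]1`: C2-O7 is the one to make, and the changes at N5-C4, C2-N8 and C4-O7 are changes of bond order, with both atoms of each pair staying bonded. As drawn, from left to right, this step is a ring closure of an N-acyl nitrile imine to a 1,3,4-oxadiazole.

Reactant first. It is an open chain with a pyridine ring at one end. At the other end stands the acetyl group: C4 bears the methyl group, holds O7 by a double bond and is tied to N5 by a single bond. N5 carries the formal negative charge and is bonded to N8, which carries the formal positive charge. N8 is joined to C2 by a triple bond, and C2 bears the pyridine ring, attached through the ring carbon next to the ring nitrogen. The two formal charges cancel, so the molecule is neutral overall. None of the five labelled atoms bears a hydrogen. O7 and C2 stand at opposite ends of the chain, linked through C4, N5 and N8, so a bond between them closes a ring.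

In the product `C[c:4]1[n:5][n:8][c:2](-c2ccccn2)[o:7]1`, C2-O7 closes a five-membered ring of O7, C2, N8, N5 and C4. C4-O7 drops to a single bond, N5-C4 rises to a double bond and C2-N8 drops to a double bond. N5 and N8 remain bonded to each other, and both formal charges are gone. C4 still bears the methyl group and C2 the pyridine ring. O7 now has two single bonds, one to C2 and one to C4.

Electronic energies in the gas phase, barriers from the reactant at its lowest located minimum; both levels on geometries from B3LYP-D3(BJ)/def2-SVP. This step's barrier reads 6.4 kcal/mol at B3LYP-D3(BJ)/def2-SVP and 4.7 kcal/mol at ωB97M-V/def2-TZVP, a move by -1.7 kcal/mol. Among the 49 steps of its class computed alike the median move is -1.4 kcal/mol; between -2.2 kcal/mol and -1.3 kcal/mol lie eight of ten: this step lies inside that span. Add the class's median to a barrier at B3LYP-D3(BJ)/def2-SVP: in eight of ten or more of these steps the sum lay within 0.8 kcal/mol of the barrier at ωB97M-V/def2-TZVP; on a next step of the class allow for as much. On this step itself 6.4 kcal/mol with the median added gives 5.0 kcal/mol, 0.3 kcal/mol from the 4.7 kcal/mol at ωB97M-V/def2-TZVP: within that allowance; with nothing added the two barriers lie 1.7 kcal/mol apart; this step is one of the 49 steps counted.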